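Faced with `Cc1oc(c(c(c1)O)C(=O)/[CH:2]=[CH:6]/c1c(cccc1)F)=O.[CH:9]1[CH:1]=[CH:7]C[CH:5]=1.c1c(C(F)(F)F)cc(cc1C(F)(F)F)NC(=S)NC1CCCCC1>>[C@@H:6]1(c2c(F)cccc2)[C@@H:7]2[CH:1]=[CH:9][C@@H:5](C2)[C@H:2]1C(c1c(O)cc(C)oc1=O)=O.N(C(NC1CCCCC1)=S)c1cc(C(F)(F)F)cc(c1)C(F)(F)F`, the forecaster thought at once of the cyclopentadiene adding across the alkene between C2 and C6. The reaction is a Diels-Alder reaction of an unsaturated carbonyl compound with a thiourea beside it. The forecaster was given the structures, the changing bonds, the method and what was asked, and no number. The bonds that form are C6-C7 and C2-C5. The acyl carbonyl stands on C2 and the ortho-fluorophenyl ring on C6. What has to be known? How far apart the reacting carbons stand at the saddle point, and how high the barrier is.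

Which carbon should bond more tightly? The forecaster reasoned that the acyl group would be strongly electron-poor. It expected the thiourea to polarise the carbonyl further and to stay unchanged overall. The forecaster concluded that C6 should be the electrophilic carbon and that C7 should attack it first. It pictured a weaker contact between C5 and C2, where enolate character should build up. The fluorophenyl group on C6 should temper that imbalance and should leave its direction intact. The forecaster expected C6-C7 to be the short contact at the saddle point and C2-C5 the clearly longer one.

And the height? The forecaster assumed a low barrier for a simple activated alkene with cyclopentadiene. It expected the minimum of the stacked partners to raise the apparent figure. It thought the aryl group on C6 would cost further energy through lost conjugation, and it expected the thiourea to give some of this back.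

What do the numbers rest on? Structures and energies were computed with a neural network potential named OrbMol v2. The potential mimics ωB97M-V with def2-TZVPD. Geometries and energies both carry a correction from a small network taught on like steps at the potential's target DFT level. The measure is gas-phase electronic energy, from the path's first minimum; in that minimum the molecules lie together as a single complex.

How high, then, is the climb? The calculation yields a barrier that comes to 16.6 kcal/mol. The blind guess of 17.0 kcal/mol for the barrier turned out 0.4 kcal/mol too high. And the product side? The step comes with a -21.5 kcal/mol reaction energy, from start to end of the path, the products staying together as one complex. The start is one located arrangement of the partners, in one conformer, which need not be the lowest.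

How far have the bonds changed at the saddle point? Wiberg bond orders are those of GFN2-xTB. The two reacting contacts show a C6-C7 bond order of 0.37 in the transition state and a C2-C5 bond order of 0.21. The alkene bond has a C2-C6 bond order of 1.38. Within the cyclopentadiene part, the same structure has a C7-C1 bond order of 1.42, a C1-C9 bond order of 1.39 and a C9-C5 bond order of 1.51.

Now the distances themselves. How long are the new bonds in the product? The product shows C6-C7 of length 1.57 Å at the product end and a C2-C5 distance of 1.58 Å at the path's product end. The computed saddle point shows a C6-C7 separation of 2.09 Å. The forecast of 2.05 Å for C6-C7 proved 0.04 Å too short. And the other new bond? The same structure has C2-C5 of length 2.37 Å in the transition state. The guess of 2.60 Å for C2-C5 ended up 0.23 Å too long. The carbonyl group on the alkene lies away from the diene (exo), and the other approach is not told here.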